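Let us start with what the drawing tells you. Here is the reactant with its labels: `C/[N:1]=[CH:3]/[CH:4]=[CH:8]\[O:7][C:9](=O)c1ccc(Br)cc1`. What stands on N1? A methyl group, and a double bond that ties N1 to C3. What stands on O7? On one side C8, on the other side C9, the carbonyl carbon of an ester group, and C9 also carries a para-bromophenyl ring. How many atoms lie between N1 and O7 in the chain? Three: C3, C4 and C8, with a double bond joining C4 to C8.

Now take the product: `C[N:1](/[CH:3]=[CH:4]\[CH:8]=[O:7])[C:9](=O)c1ccc(Br)cc1`. Here C9 stands on N1, beside the methyl group and C3, so you are looking at an amide, and O7 has become the oxygen of an aldehyde group on C8. What stays put? The methyl group stays on N1, and the bromophenyl ring and the carbonyl oxygen stay on C9.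

As drawn, from left to right, this step is a 1,5-shift of an acyl group from oxygen to nitrogen.

Which bonds must change? N1-C9 forms and O7-C9 breaks. The chain changes as well: N1-C3 drops to a single bond, C3-C4 rises to a double bond, C4-C8 drops to a single bond, and C8-O7 rises to a double bond. So C9 passes from one end of the chain to the other. Keep your eye on that carbon.

You now have the atoms in view, so let us follow the path, with two conventions for all that comes. What follows is electronic energy at B3LYP-D3(BJ)/def2-SVP in the gas phase wherever nothing else is named, with each barrier counted from the minimum at the reactant end of the path. Charges are IAO charges and bond orders are Wiberg bond orders in the IAO basis.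

Where does the transition state lie? The transition state lies at 34% of the stretch of the path in which the bonds change. Look there at N1-C9 and O7-C9. 34% into the stretch of the path in which the bonds change, the electronic energy at B3LYP-D3(BJ)/def2-SVP in the gas phase stands at 8.2 kcal/mol above the minimum at the reactant end of the path; N1-C9 is 1.83 Å long (bond order 0.47), O7-C9 is 1.54 Å long (0.70).

How high is that climb? The calculation gives an 8.2 kcal/mol barrier in electronic energy above the minimum at the reactant end of the path at B3LYP-D3(BJ)/def2-SVP in the gas phase. Beside it stands a 9.7 kcal/mol barrier in electronic energy above the minimum at the reactant end of the path at ωB97M-V/def2-TZVP//B3LYP-D3(BJ)/def2-SVP in the gas phase.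

How far have the bond changes come at the transition state? Judged by how far the bond changes have come at the transition state, 37% on average (under 40% early, over 60% late), the transition state is early; the per cent of the stretch says where it lies on the way, which is another measure. Along the path the bonds change in one stage.

Now stay with N1-C9 and O7-C9 at the next point on the path. 74% into the stretch of the path in which the bonds change, the electronic energy at B3LYP-D3(BJ)/def2-SVP in the gas phase stands at 1.2 kcal/mol below the minimum at the reactant end of the path; N1-C9 is 1.48 Å long (bond order 0.89), O7-C9 is 2.24 Å long (0.11). The point at 74% of that stretch is not the path's end: its energy stands 4.2 kcal/mol above the minimum at the product end of the path. The step comes with a reaction energy in electronic energy between the minima at the two ends of the path at B3LYP-D3(BJ)/def2-SVP in the gas phase that comes to -5.4 kcal/mol.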